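Which bonds does the step below make, between which atoms, and how does the step stand among others of its class?

Read from `Fc1ccc([C:7]#[N+:3][CH2-:8])cc1.C[C:5]#[C:6]c1ccco1>>C[C:5]1=[C:6](c2ccco2)[CH2:8][N:3]=[C:7]1c1ccc(F)cc1`, the reacting atoms carry these groups: C7 bears a phenyl ring with fluorine para to it, C8 is a methylene end with two hydrogens, C5 bears a methyl group, and C6 bears a furan ring through the ring carbon next to its oxygen.

As drawn, from left to right, this step is a 1,3-dipolar cycloaddition of a nitrile ylide to an alkyne.

The nitrile ylide is `[CH2-:8][N+:3]#[C:7]c1ccc(F)cc1`: its chain of atoms is C7, N3, C8, with a triple bond between C7 and N3, a formal positive charge on N3 and a formal negative charge on C8. The alkyne is `C[C:5]#[C:6]c1ccco1`, with C5 and C6 as the two carbons of its triple bond, and it has no formal charges. The product `C[C:5]1=[C:6](c2ccco2)[CH2:8][N:3]=[C:7]1c1ccc(F)cc1` is a neutral five-membered ring of four carbons and one nitrogen, with the ring atoms in the order C7, C5, C6, C8, N3. Two bonds form: C7-C5 joins the aryl-bearing end of the ylide to the methyl-bearing alkyne carbon, and C8-C6 joins the methylene end to the furan-bearing alkyne carbon. No pair of atoms bonded on the left stands apart on the right. C5-C6, a triple bond in the alkyne, is a double bond in the product. The triple bond between C7 and N3 in the ylide is a double bond in the ring. The formal charges on N3 and C8 are gone in the product.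

Electronic energies in the gas phase are used throughout; reaction energies are differences between the separate, relaxed molecules of the two sides; only the level of the energy changes: the geometries are those of B3LYP-D3(BJ)/def2-SVP. From B3LYP/def2-SVP to B3LYP-D3(BJ)/def2-SVP this step's reaction energy goes from -82.8 kcal/mol to -92.1 kcal/mol; that is a shift of -9.3 kcal/mol. For this class (296 counted steps), the median shift is -7.3 kcal/mol, with eight of ten between -9.4 kcal/mol and -5.8 kcal/mol; this step is among those counted and lies inside that span. As to a further step of the class, the reaction energy at B3LYP-D3(BJ)/def2-SVP is estimated as the one at B3LYP/def2-SVP less 7.3 kcal/mol, allowing 2.1 kcal/mol, that span's farthest reach from its median; it is the shift's spread that the margin measures: how near either level comes to the true value is another matter. For this step the rule yields -82.8 kcal/mol less 7.3 kcal/mol, that is -90.1 kcal/mol; at B3LYP-D3(BJ)/def2-SVP the calculation gives -92.1 kcal/mol, a gap of 2.0 kcal/mol, inside the margin.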